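How do the two reactions below compare, bond by bond and then in their computed numbers?

The first reaction is `[H]/[N:9]=[CH:7]\OC.C[CH2:3][OH:11]>>CO[CH:7]([NH:9][CH2:3]C)[OH:11]`, and the second reaction is `C[C:10](OC(O)(O)[CH3:8])=[CH2:5].[H][H]>>C[CH:10](OC(O)(O)[CH3:8])[CH3:5]`.

Ethanol goes into the first reaction. Beside it stands a methyl imidate: C7 carries a methoxy group and a hydrogen, and it is double-bonded to N9, which carries a hydrogen of its own. In ethanol, C3 is the methylene carbon, bonded to a methyl group and to the hydroxyl oxygen O11. Four bonds change. C3-O11 breaks, and the ethyl group leaves its oxygen. C3-N9 forms, and the ethyl group now stands on nitrogen. O11-C7 forms, and the oxygen, still with its hydrogen, now stands on the imidate carbon. C7-N9 drops to a single bond. The reacting atoms C3, N9, C7 and O11 form a ring of four atoms at the saddle point. Counting neighbours atom by atom makes the change plain. C7 starts with three neighbours and ends with four, and N9 starts with two and ends with three. C3 trades O11 for N9, and O11 trades C3 for C7, which leaves each of them with its starting count. At the end C7 carries a methoxy group, a hydroxyl group, N9 and a hydrogen, and N9 carries the ethyl group and its hydrogen. Every bond to hydrogen on the left stands on the right as well: the one on N9, the one on C7, the hydroxyl hydrogen on O11, and those of the methyl, methoxy and methylene groups.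

Each barrier is counted from the separated molecules; all stand at ωB97M-V/def2-TZVP on geometries from B3LYP-D3(BJ)/def2-SVP in the gas phase. A frequency calculation at B3LYP-D3(BJ)/def2-SVP gives the zero-point and thermal terms; the temperature is 298.15 K.

For the first reaction, in kcal/mol: 78.7 in electronic energy, 77.9 with zero-point energy, 77.6 as an enthalpy, 89.4 as a free energy (harmonic, 1 atm), 88.0 as a free energy (low modes after Grimme, 1 M).

Molecular hydrogen goes into the second reaction, with Ha-Hb as its one bond. Beside it stands an enol ether: C10 carries a methyl group and an oxygen and is double-bonded to the methylene carbon C5. The oxygen leads on to a carbon bearing two hydroxyl groups and the methyl carbon C8, and H8 is one of the hydrogens of C8. Six bonds change. Ha-Hb breaks, and its two hydrogens part company: Hb goes to C5, where C5-Hb forms, and Ha goes to C8, where C8-Ha forms. C8-H8 breaks, and H8 passes to C10, where C10-H8 forms. C10-C5 drops to a single bond. H8, C10, C5, Hb, Ha and C8 form a ring of six atoms at the saddle point. C5 and C10 each start with three neighbours and end with four, while C8 starts and ends with four. At the end an isopropyl group stands on the oxygen, with C10 carrying the former H8 and C5 now a methyl carbon. C8 is a methyl carbon at the end, with Ha in the place of H8, and the two hydroxyl groups beside it keep their bonds.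

For the second reaction, in kcal/mol: 82.1 in electronic energy, 83.8 with zero-point energy, 81.5 as an enthalpy, 91.4 as a free energy (harmonic, 1 atm), 89.4 as a free energy (low modes after Grimme, 1 M).

Moving the standard state from 1 atm to 1 M lowers both free-energy barriers by 1.9 kcal/mol at 298.15 K (RT ln 24.46): in each reaction two molecules become one saddle point. Apart from the standard state, the last step moves the first reaction's barrier by about +0.4 and the second's by about 0.0 kcal/mol: the low modes' treatment after Grimme.

Each drawing turns a double bond into a single bond: carbon to nitrogen in the first reaction, carbon to carbon in the second reaction. Each product holds a carbon that bears a hydroxyl group and at least one further oxygen. The first reaction moves an ethyl group from oxygen to nitrogen and joins that oxygen to the imidate carbon, whereas the second reaction moves hydrogen atoms onto carbon. The ring of reacting atoms has four members in the first reaction and six in the second reaction. The drawings differ in much else besides, among them the nitrogen of the first reaction and the isopropyl group that the second reaction builds.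

Side by side, in the second reaction a hydrogen is among the atoms whose bonds form or break, in the first reaction none is; both start from two molecules and end as one; the two are paired because their electronic barriers lie within 5.0 kcal/mol, their heavy atoms within three, they share no molecule and are not of one class.

In electronic energy the second reaction's barrier is the higher by 3.4 kcal/mol, in free energy (low modes after Grimme, 1 M) by 1.4 kcal/mol: the gap has shrunk by 2.0 kcal/mol.

Zero-point energy gives -2.5, the step to enthalpy +2.0, the step to free energy +1.9 and the last step +0.6 kcal/mol to the first reaction's barrier less the second's; a plus raises the first reaction's barrier against the second's.

The largest of the four parts is that of zero-point energy; among pairs of this kind (a hydrogen at the changing bonds in one reaction alone; both from two molecules to one) chosen as this one is, computed alike, in which one step leads at all, it is that step in 57 of every 100; zero-point energy and the step to enthalpy pull against each other.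

Adding zero-point energy moves the first reaction's barrier by -0.8 and the second reaction's by +1.7 kcal/mol: the first reaction's step is the lower.

In the second reaction as drawn, C8-H8 sits on the methyl group of the carbon that bears the two hydroxyl groups.

Counted off the drawings, the first reaction has eleven bonds to hydrogen at its start and the second eleven.

Above 2,500 cm-1 the first reaction has eleven modes in the two separate molecules and eleven at the saddle point, the second eleven and nine; in both the first count equals the number of bonds to hydrogen atoms; Ha-Hb and C8-H8, the two bonds to hydrogen that break in the second reaction, stand beside two such modes that are missing at its saddle point; the first reaction has no bond to hydrogen that breaks and keeps every such mode.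

The modes above 2,500 cm-1 move the first reaction's barrier by +0.1 and the second's by -10.9 kcal/mol: the second reaction's part is the lower; all other modes together move the first's by -0.9 and the second's by +12.6 kcal/mol.

In the second reaction all other modes together give more than the modes above 2,500 cm-1 take.

In this pair the two zero-point steps stand the other way round; in 67 of 100 pairs of this kind the zero-point step is the lower where a hydrogen is among the atoms whose bonds form or break; this share is counted over all pairs of the kind, and asks only which zero-point step is the lower.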